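A: Let us be clear on what the forecaster could see. It had the drawn reactant `C=[CH:5][N:9](N)[C:7](=O)[OH:4]`, the two drawn products `C=[CH:5][OH:4]` and `N[N:9]=[C:7]=O`, the list of bonds that change, the method and the medium. It saw no geometry and no energy of the calculation.

B: And what do the drawings alone say?

A: In the reactant C5 of the vinyl group is bonded to N9, N9 to C7, and C7 to the hydroxyl oxygen O4. In the products O4 sits on C5, and N9 and C7 stay joined in the other molecule. So C5-O4 forms, N9-C5 breaks and C7-O4 breaks. The hydrogen on O4 stays on O4 in both drawings. The four reacting atoms make a ring of four at the saddle point.

B: How did the forecaster argue from that to a barrier?

A: The forecaster reasoned that a shift of a carbon group within so small a ring should be costly. It thought the orbital overlap at the migrating carbon would be poor. It expected the amino nitrogen next to N9 to help N9 release C5, but it thought that this help would not change the cost greatly. The forecaster concluded that the barrier should be high.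

B: And the look of the transition state?

A: The forecaster judged that the two products should be the less stable side. It inferred that the transition state should therefore be late. It pictured the new carbon-oxygen contact as already fairly short, and it pictured the old carbon-nitrogen bond as clearly stretched.

B: Then the geometry comes next. What are the distances in the ring?

A: The calculation gives 1.64 Å for C5-O4 and 1.87 Å for N9-C5 and 1.62 Å for C7-O4 at the transition state.

B: Lengths are one measure. What about bond orders?

A: A word on definitions: bond orders are Wiberg bond orders in the IAO basis and charges are IAO charges, at B3LYP-D3(BJ)/def2-SVP on the data set's geometries. With that, the calculation gives C5-O4 with a bond order of 0.62 at the transition state and N9-C5 with a bond order of 0.45. For the two breaking bonds, the bond order of C7-O4 at the transition state, 0.59, is larger than that of N9-C5, 0.45. The bond that stays in the ring appears as N9-C7 with a bond order of 1.44 at the transition state.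

B: How far has each bond changed at the saddle point?

A: On each bond's share: C5-O4 has made 57% of its change in bond order, and N9-C5 has made 58% of its change in bond order. For the third, C7-O4 has made 45% of its change in bond order. As a mean, on average the three forming and breaking bonds stand at 53% of their change in bond order, and the calculation gives a synchronicity of 0.92 at the transition state.

B: Is there a charge pattern around the ring?

A: The calculation gives C7 with a charge of 0.52 e at the transition state and O4 with a charge of -0.39 e. The other two ring atoms are C5 with a charge of 0.10 e and N9 with a charge of -0.22 e.

B: Now the energies. What is the convention?

A: For all of them, barriers are counted from the reactant as the data set optimised it on its own; unless something else is named they are given in electronic energy, in the gas phase, at B3LYP-D3/TZVP. The energies are the RGD1 data set's own, at B3LYP-D3/TZVP; the set assigned the saddle point to this reaction with a trained classifier and reports no path followed from it at a DFT level; bond orders and charges are ours, at B3LYP-D3(BJ)/def2-SVP on the data set's geometries.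

B: How high is the climb?

A: The calculation gives a barrier of 85.9 kcal/mol in electronic energy at B3LYP-D3/TZVP in the gas phase (above the reactant as the data set optimised it on its own).

B: And the balance between the two sides?

A: It gives a reaction energy of 35.1 kcal/mol in electronic energy at B3LYP-D3/TZVP in the gas phase (between the molecules of the two sides, each as the data set optimised it on its own). For the back reaction it gives a reverse barrier of 50.8 kcal/mol in electronic energy at B3LYP-D3/TZVP in the gas phase (above the separate products, each as the data set optimised it on its own).

B: Then the verdicts, item by item. The barrier?

A: On the height: the blind forecast of 45.0 kcal/mol for the barrier in electronic energy at B3LYP-D3/TZVP in the gas phase (above the reactant as the data set optimised it on its own) came out 40.9 kcal/mol too low.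

B: The character of the transition state?

A: On its position: the blind forecast that the transition state would be late does not hold: this is a central transition state.

B: The forming bond?

A: On its length: the blind forecast of 1.85 Å for C5-O4 at the transition state came out 0.21 Å too long.

B: And the breaking bond to nitrogen?

A: On that length: the forecast of 1.95 Å for N9-C5 came out 0.08 Å too long, which counts as a hit.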